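A: Here is the ethyl member as drawn: `CC[C@H:3]1[CH2:2][C:7](C(F)(F)F)=[N:9]1>>CC/[CH:3]=[N:9]\[C:7](C(F)(F)F)=[CH2:2]`. The bond that has to go is C2-C3, the ring bond between the methylene carbon and the carbon that bears the group. No pair of atoms that stands apart in the reactant ends up bonded in the product.

B: Then what happens to the rest of the skeleton?

A: Read it off the two drawings. C2-C7 rises to a double bond. N9-C3 rises to a double bond. C7-N9 drops to a single bond.

B: And the ring?

A: The reactant is a four-membered ring holding one nitrogen, and the product is an open chain. Around the ring the atoms run C3, C2, C7, N9 and back to C3. In the chain they run C2, C7, N9, C3, with C2 as a methylene end. The trifluoromethyl group stays on C7 throughout.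

B: Is that common to the whole series?

A: Yes, the labels and the bonds are the same in all five drawings. Beside the ethyl compound stand the cyano member `N#C[C@H]1CC(C(F)(F)F)=N1`, the fluoro member `F[C@@H]1CC(C(F)(F)F)=N1`, the methoxy member `CO[C@@H]1CC(C(F)(F)F)=N1` and the formyl member `O=C[C@@H]1CC(C(F)(F)F)=N1`.

B: Where does the varied group sit relative to the reacting atoms?

A: Directly on C3. That carbon is one end of C2-C3 and also one end of N9-C3, and it keeps the group in the product, where it is double-bonded to N9.

B: How would you sort the five from the drawings alone?

A: By the atom joined to C3. Ethyl, cyano and formyl attach through carbon, methoxy through oxygen, fluoro through fluorine. Within the carbon-bound three there is a second division: the attached carbon of the cyano group has a triple bond to nitrogen, that of the formyl group a double bond to oxygen, and that of the ethyl group has single bonds alone.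

B: That leaves the open questions. Do the members with the same attached atom sit side by side in the barriers? Do cyano and formyl stay neighbours? And which other quantity moves from member to member along with the barrier?

A: One at a time, and energies need a convention. The level is ωB97M-V/def2-TZVP//B3LYP-D3(BJ)/def2-SVP in the gas phase and the energies are given in electronic energy, unless something else is named; a barrier is counted from the reactant at its lowest located minimum.

B: How high is the climb for each group on C3?

A: In rising order of the barrier in electronic energy above the reactant at its lowest located minimum at ωB97M-V/def2-TZVP//B3LYP-D3(BJ)/def2-SVP in the gas phase: the formyl member, 31.1 kcal/mol; the methoxy member, 38.4 kcal/mol; the cyano member, 40.2 kcal/mol, and the ethyl member, 41.0 kcal/mol, about the same; the fluoro member, 44.6 kcal/mol.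

B: And the width of that spread?

A: The five members span a range of 13.5 kcal/mol between the lowest and the highest value of the barrier in electronic energy above the reactant at its lowest located minimum at ωB97M-V/def2-TZVP//B3LYP-D3(BJ)/def2-SVP in the gas phase in the series.

B: Now the energy of the whole step, from ring to open chain.

A: In rising order of the reaction energy in electronic energy between the separate, relaxed molecules of the two sides at ωB97M-V/def2-TZVP//B3LYP-D3(BJ)/def2-SVP in the gas phase: the methoxy member, -8.5 kcal/mol, and the fluoro member, -8.0 kcal/mol, about the same; the ethyl member, -3.1 kcal/mol; the cyano member, -1.9 kcal/mol, and the formyl member, -1.0 kcal/mol, about the same.

B: Does the reaction energy go along with the barrier here?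

A: Among the five members, in five of the seven pairs that differ in both, the lower barrier in electronic energy above the reactant at its lowest located minimum at ωB97M-V/def2-TZVP//B3LYP-D3(BJ)/def2-SVP in the gas phase goes with the higher reaction energy between the separate, relaxed molecules of the two sides, in the other two with the lower: the two do not go one way together; in two further pairs the barrier differs though the reaction energy does not.

B: Now the breaking bond. How far has it come at the saddle point in each member?

A: A word on the measure comes in here: the bond orders are of Wiberg's kind, in the IAO basis, at B3LYP-D3(BJ)/def2-SVP. Taking the first two members in turn, C2-C3 has made 45% of its change in bond order at the transition state of the ethyl member, and C2-C3 has made 46% of its change in bond order at the transition state of the cyano member. For the two groups attached through fluorine and oxygen, C2-C3 has made 48% of its change in bond order at the transition state of the fluoro member, and C2-C3 has made 49% of its change in bond order at the transition state of the methoxy member.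

B: And the formyl group, the one member left?

A: C2-C3 has made 48% of its change in bond order at the transition state of the formyl member. Its transition state is s-trans, with the oxygen on the side of its bond to C3 away from the forming double bond N9-C3.

B: Where does the saddle point lie along the path in the series as a whole?

A: The transition state is central in all five members.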